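Which bonds change in this step? `[Rh+2:1]<-1<-2<-3<-4(<-[n:2]5c(cc(cc5-c5nccc[cH:3]5)-c5cc(ccc5)O)-c5ccccc5Cl)(<-[c]5([c]1(C)[c]2(C)[c]3([c-]54C)C)C)[O:6]C(C)=[O:5]>>[Rh+2:1]<-1<-2<-3<-4<-5(<-[O:6]=C([OH:5])C)([c:3]6c(nccc6)-c6cc(cc(-c7ccccc7Cl)[n:2]56)-c5cccc(c5)O)<-[c-]5(C)[c]1([c]4(C)[c]2([c]53C)C)C` As drawn, Rh1-C3 and H3-O5 form, and C3-H3 breaks. The change drawn is a metalation of an aromatic carbon by rhodium, with the proton passed to a bound carboxylate. What sits on the metal? At the start Rh1 bears pentamethylcyclopentadienyl and acetate. Ring nitrogen N2 of the ligand completes the set, and O6 carries the acetate, with O5 left free. At the start C3 is within reach of Rh1, a contact that is not drawn. The energies and coordinates were computed with OrbMol v2 (a neural network potential). The whole holds a single positive charge in all, with no counterion. Opening the carboxylate chelate comes before this step and is not in the barrier.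

The forecast came first, and it was blind: the forecaster saw the drawing, the kind of step and a note on the starting form, and no number. The forecaster noted that the ligand held rhodium through ring nitrogen N2, that the second pyridine ring had rolled over to turn C3-H3 towards the metal, and that the nitrogen of that ring pointed away, leaving an ordinary aromatic carbon to close a five-membered metallacycle. Cationic rhodium looked electrophilic, and the electron-rich pentamethylcyclopentadienyl ring seemed able to stabilise the saddle point. O5, free on the acetate held through O6, could swing in and take H3 through a six-membered arrangement, a concerted path that the forecaster took to carry a modest barrier, all the lower for a pre-organised start with no cost of approach hidden in the count. Against that stood the ring twist towards coplanarity and the chlorophenyl group beside N2 pressing on the methyl groups, which the forecaster counted as added strain. For the energy change, a strong rhodium-aryl bond and an oxygen-hydrogen bond replaced a carbon-hydrogen bond and a rhodium-acetate bond, while the cation lost its anionic oxygen donor and kept only a weakly held neutral acid, which pointed to a step near neutral, perhaps slightly uphill. The saddle point was pictured as fairly late at the metal, with the new bond from rhodium to C3 almost formed and C3-H3 substantially stretched.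

What does the calculation find? Rh1-C3 runs from 2.63 Å through 2.23 Å at the transition state to 2.04 Å. The guess for Rh1-C3 at the saddle point, 2.24 Å, proved 0.01 Å too long. C3-H3 is 1.08 Å in the first minimum and 1.32 Å at the saddle. The forecast of 1.36 Å for C3-H3 at the saddle point lay 0.04 Å too long. H3-O5 is 1.34 Å at the saddle and 0.98 Å in the second minimum. Rh1-O6 runs from 2.05 Å in the first minimum to 2.09 Å in the transition state and to 2.17 Å in the second minimum. Rh1-N2 measures 2.15 Å at the transition state, against 2.19 Å in the first minimum and 2.15 Å in the second minimum. The angle N2-Rh1-C3 is 77° in the transition structure and 79° in the second minimum, and the angle O6-Rh1-C3 measures 102° at the saddle.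

And the energies? OrbMol v2 imitates ωB97M-V/def2-TZVPD, and a small network taught at that level on like steps corrected its electronic energies. Zero-point energy is missing from the electronic energies, while a hydrogen moves in this step. Barriers count from the starting form, as gas-phase electronic energy. The path passes over a saddle point 10.9 kcal/mol above the start. The barrier rests on one initial conformer. For the barrier the forecast stood at 15.0 kcal/mol, 4.1 kcal/mol too high. The end lies 5.0 kcal/mol below the start. The guess for the end minus the start, 2.0 kcal/mol, came out 7.0 kcal/mol too high. Only this step of the cycle was calculated.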